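`CC/[C:2]([CH3:6])=[CH:8]/[CH:1]=[O:4]>>CC[C:2](=[CH2:6])/[CH:8]=[CH:1]\[OH:4]`

`Fc1cccc(/[C:2]([CH3:6])=[CH:8]/[CH:1]=[O:4])c1>>Fc1cccc([C:2](=[CH2:6])/[CH:8]=[CH:1]\[OH:4])c1`

As drawn, from left to right, either reaction is a [1,5] sigmatropic shift of hydrogen from a methyl group, cis to the carbonyl group, to the oxygen of an enone or enal, giving a dienol.

The ethyl member and the 3-fluorophenyl member share the same reacting chain of five heavy atoms: O4, C1, C8, C2 and C6, with H6 starting on C6. Each reactant is an enal. C1 is the aldehyde carbon, double-bonded to O4 and joined to C8; C8 is double-bonded to C2; C2 carries the methyl carbon C6. In both reactions one bond forms and one breaks: H6-O4 forms and H6-C6 breaks. As drawn, C6-C2 rises to a double bond, C8-C1 rises to a double bond, C2-C8 drops to a single bond and C1-O4 drops to a single bond. The one change between the two reactions is the other group on C2: an ethyl group in the ethyl member and a 3-fluorophenyl group in the 3-fluorophenyl member. That group sits directly on C2, an atom of the reacting chain, and is attached through carbon in both cases. The fluorine stands on the benzene ring, meta to the ring carbon attached to C2. Each product is a dienol: O4 bears the former H6 as a hydroxyl group, C1 and C8 share one carbon-carbon double bond, and C2 and C6 share the other, with C6 as a methylene end.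

Either member's barrier starts from the reactant at its lowest located minimum; no structure is optimised anew for the other kind of energy: geometries and harmonic frequencies are those of B3LYP-D3(BJ)/def2-SVP; the numbers compared are barriers at B3LYP-D3(BJ)/def2-SVP in the gas phase; which barrier is the lower is said only for gaps over 1.0 kcal/mol; the zero-point-corrected energy is the electronic energy plus the zero-point energy of the harmonic vibrations.

The ethyl member's barrier stands at 27.8 kcal/mol and the 3-fluorophenyl member's at 26.3 kcal/mol in electronic energy: the two lie 1.5 kcal/mol apart, and the 3-fluorophenyl member has the lower barrier.

The barriers in the zero-point-corrected energy are 25.3 kcal/mol for the ethyl member and 23.7 kcal/mol for the 3-fluorophenyl member; the 3-fluorophenyl member's is the lower by 1.6 kcal/mol.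

Between electronic energy and the zero-point-corrected energy the two barriers move by -2.5 kcal/mol (the ethyl member) and -2.6 kcal/mol (the 3-fluorophenyl member); the 3-fluorophenyl member's barrier less the ethyl member's makes a gap of -1.5 kcal/mol before the change and of -1.6 kcal/mol after, a move of 0.1 kcal/mol.

For the 75 pairs counted in this class, which 67 reactions make up, a single barrier moves by a median of 2.6 kcal/mol, the gap of a pair by a median of 0.1 kcal/mol, signs left aside; eight of ten gaps stay within 0.1 kcal/mol; the order that is called in electronic energy, in 28 pairs, stands in the zero-point-corrected energy in 27, is turned round in none and is too close to call in 1; this pair is one of those counted.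

Turning to a further pair of the class, the gap in the zero-point-corrected energy is estimated as the gap in electronic energy, plus or minus 0.1 kcal/mol in eight cases of ten; a barrier by itself moves by 2.6 kcal/mol in the median, at least twice as far as a gap (0.1 kcal/mol); these numbers are on the change of the kind of energy alone, not on how true the harmonic treatment is.

Here the gap moves by 0.1 kcal/mol, which is within the allowance of 0.1 kcal/mol; the order of the two holds, with the 3-fluorophenyl member the lower in electronic energy as in the zero-point-corrected energy.

How often such an estimate holds was counted on some computed cases of the class; for further cases it may hold less often.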